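`C/[N:2]=[C:3](\c1c(F)c(F)c(F)c(F)c1F)[O:8][C:5](C)=O`

The question is which bonds are new and which are gone when this reactant becomes its product, and what stands at the reacting atoms. A methyl group sits on N2 and a pentafluorophenyl ring sits on C3 in the step `C/[N:2]=[C:3](\c1c(F)c(F)c(F)c(F)c1F)[O:8][C:5](C)=O>>C[N:2]([C:3](c1c(F)c(F)c(F)c(F)c1F)=[O:8])[C:5](C)=O`. As drawn, from left to right, this step is a Mumm rearrangement. The left side, `C/[N:2]=[C:3](/[O:8][C:5](C)=O)c1c(F)c(F)c(F)c(F)c1F`, is an isoimide: N2 carries its methyl group and is double-bonded to C3, and C3 also carries the ring and O8. O8 bridges C3 and C5, the carbonyl carbon of an acetyl group, and C5 bears a methyl group and a doubly bonded oxygen of its own. The ring has six carbons, five of which carry fluorine, and the sixth is bonded to C3. The reacting atoms lie in the chain N2, C3, O8, C5, with N2 and C5 at its two ends and unbonded to each other. The right side, `C[C:5](=O)[N:2](C)[C:3](=[O:8])c1c(F)c(F)c(F)c(F)c1F`, is an imide: N2 has three single bonds, to its methyl carbon, to C3 and to C5, and C3 and C5 are both carbonyl carbons. N2-C5 is the new bond on the product side. O8-C5 is lost, and C5 passes from O8 to N2. C3-O8 rises to a double bond, and C3-N2 drops to a single bond. By reaction energy is meant the difference between the reactant and the product, each at its lowest located minimum; both levels are run on one set of geometries, from B3LYP-D3(BJ)/def2-SVP; electronic energies in the gas phase are used throughout. This step's reaction energy reads -16.8 kcal/mol at B3LYP-D3(BJ)/def2-SVP and -13.7 kcal/mol at ωB97M-V/def2-TZVP; that is a shift of +3.1 kcal/mol. In this class, with 147 steps counted, the same change of level shifts the reaction energy by +2.3 kcal/mol in the median, by +1.5 kcal/mol to +3.1 kcal/mol in eight of ten; this step is among those counted and lies at the upper end of that span. Given a further step of the class, add 2.3 kcal/mol to the value at B3LYP-D3(BJ)/def2-SVP, and the result estimates its reaction energy at ωB97M-V/def2-TZVP, give or take 0.8 kcal/mol, as far as that span reaches from the median; such a margin covers the move from one level to the other and says nothing of the error left at the second. On this step: -16.8 kcal/mol plus 2.3 kcal/mol gives -14.5 kcal/mol, against -13.7 kcal/mol at ωB97M-V/def2-TZVP, a gap of 0.8 kcal/mol, inside the margin.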